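`COc1cccc([C@H:3]([F:8])[CH2:5][SiH3:4])c1`

Look at the groups first. C3 carries F8, one hydrogen and the aryl ring, whose methoxy group stands meta to C3. Its neighbour C5 is a methylene that carries the silyl group, with Si4 at its centre. The step as drawn: `COc1cccc([C@H:3]([F:8])[CH2:5][SiH3:4])c1>>COc1cccc([CH:3]=[CH2:5])c1.[F:8][SiH3:4]`. The step drawn here, read from left to right, is a four-centre beta-elimination of a 2-substituted ethylsilane. Si4-F8 forms, Si4-C5 breaks and C3-F8 breaks, and C5-C3 rises to a double bond. On the right, C3 and C5 make up the vinyl group on the same ring, and Si4 keeps its three hydrogens and has F8 as a new partner. The ring and the methoxy group hold none of the bonds that change.

The forecaster pictured C3, C5, Si4 and F8 in a four-membered cyclic arrangement. It reasoned that the aryl ring and the silyl group would both stabilize positive character developing at C3. The forecaster reasoned that a neutral elimination would pay for its charge separation with no outside help, and it thought the two groups would lower that cost. The forecaster expected silicon to accept a fifth partner and bind F8 while Si4-C5 was still largely intact. It pictured Si4-F8 forming while C3-F8 stretched, and it expected Si4-C5 to lengthen decisively only afterward. The forecaster concluded that the path would run in two stages. It judged that the transition state would be central because bond making at silicon would compensate for bond breaking at C3.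

Now the path. Unless something else is named, barriers are counted from the minimum at the reactant end of the path and given in electronic energy, in the gas phase, at B3LYP-D3(BJ)/def2-SVP. The bond orders are of Wiberg's kind, in the IAO basis. The atom to watch on the climb is F8, which starts on C3 and is bound to Si4 on the right of the drawing. For F8 and its two partners, at 25% of the stretch of the path in which the bonds change, the electronic energy at B3LYP-D3(BJ)/def2-SVP in the gas phase is 15.2 kcal/mol above the minimum at the reactant end of the path, with Si4-F8 at 2.17 Å (bond order 0.12), Si4-C5 at 1.93 Å (0.85), C3-F8 at 1.51 Å (0.74).

Where does the transition state lie? The transition state is reached at 53% of the stretch of the path in which the bonds change. The blind forecast that the transition state would be central holds: early or late is judged here by the bond orders: on average the three forming and breaking bonds have come 50% of their way at the transition state (early under 40%, late over 60%), which makes it central; the place on the way, in per cent of the stretch, is a second measure.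

How high is the climb? The calculation gives a barrier of 29.9 kcal/mol at ωB97M-V/def2-TZVP//B3LYP-D3(BJ)/def2-SVP in the gas phase, in electronic energy, above the minimum at the reactant end of the path. Beside it stands a barrier of 31.6 kcal/mol at B3LYP-D3(BJ)/def2-SVP in the gas phase, in electronic energy, above the minimum at the reactant end of the path. The blind forecast of 32.0 kcal/mol for the barrier in electronic energy above the minimum at the reactant end of the path at B3LYP-D3(BJ)/def2-SVP in the gas phase turned out 0.4 kcal/mol too high, which counts as a hit.

In what sequence do C3-F8 and Si4-C5 change? Along the path C3-F8 changes before Si4-C5. For the two bonds at silicon, the blind forecast that Si4-F8 would change before Si4-C5 along the path stays open: the calculation does not settle it. The forecast that the path would run in two stages does not hold: the path runs in one stage.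

Back to the three bonds at F8 and Si4. For Si4-F8, Si4-C5 and C3-F8 once more, at 75% of the stretch of the path in which the bonds change, the electronic energy at B3LYP-D3(BJ)/def2-SVP in the gas phase is 22.2 kcal/mol above the minimum at the reactant end of the path, with Si4-F8 at 1.72 Å (bond order 0.55), Si4-C5 at 2.28 Å (0.30), C3-F8 at 2.22 Å (0.06). At 75% of that stretch the path is not yet at its end: the energy there lies 37.5 kcal/mol above the minimum at the product end of the path. The whole step has a -15.3 kcal/mol reaction energy at B3LYP-D3(BJ)/def2-SVP in the gas phase, in electronic energy, between the minima at the two ends of the path.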